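Begin at the reactant end of the path, before any bond has started to change. What lies there? Two separate molecules, `[CH:5]#[N+:3][CH2-:7]` and `COC(=O)c1ccc([C:9]#[CH:4])cc1`. The whole step as drawn is `[CH:5]#[N+:3][CH2-:7].COC(=O)c1ccc([C:9]#[CH:4])cc1>>COC(=O)c1ccc([C:9]2=[CH:4][CH:5]=[N:3][CH2:7]2)cc1`. As drawn, from left to right, this step is a 1,3-dipolar cycloaddition of a nitrile ylide to an alkyne.

Now take the two molecules in turn, and read them atom by atom. What does the ylide carry? Its backbone is three atoms long: C5, N3 and C7. C5 bears one hydrogen and is joined to N3 by a triple bond. N3 stands between the two carbons and bears the formal plus charge. C7 bears two hydrogens and the formal minus charge. Beyond those three hydrogens, this molecule carries no substituent at all.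

And the alkyne? C4 is its terminal carbon, with one hydrogen on it. C9 is its internal carbon, bonded directly to a benzene ring. In the para position of that ring stands a methyl ester group, attached through its carbonyl carbon. The ester group is bonded to no reacting atom; the ring that carries it is bonded to C9.

Which bonds form? Two of them: C5-C4 and C7-C9. So the hydrogen-bearing end of the alkyne meets C5, and the aryl-bearing end meets the methylene carbon C7. Which bonds break? As drawn, none.

Now go to the other end of the path and look at the product, `COC(=O)c1ccc([C:9]2=[CH:4][CH:5]=[N:3][CH2:7]2)cc1`. It holds a five-membered ring with one nitrogen in it. Walk round that ring by labels: C9, C4, C5, N3, C7, and back to C9. C9 still bears the aryl group with its ester, C4 and C5 still bear one hydrogen each, and C7 still bears two. C4-C9 is a triple bond in the alkyne and a double bond in the product. C5 and N3, joined by a triple bond in the ylide, are joined by a double bond in the product. The formal charges of the ylide are gone, and the product is drawn neutral.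

At B3LYP-D3(BJ)/def2-SVP in the gas phase: electronic energies, counted from the complex of the two partners; a bond's progress is the share made of its change in Wiberg bond order between the path's two ends. 8.5 kcal/mol up to the saddle point, -89.9 kcal/mol from end to end of the path. The saddle point in numbers: C5-C4 2.30 Å (bond order 0.27) and C7-C9 2.62 Å (bond order 0.16). On the mean the two forming bonds have come 19% of their way at the saddle point; the 207 steps of its class computed alike show a median of 19%, eight of ten between 16% and 20%: this step lies at that median. Of these steps the half with a reaction energy of -86.8 kcal/mol or under has its saddle points at a median of 18%, the other half at 19%: within a point of each other: in this class the two halves do not part; this step is of the more downhill half. From class to class: of the 167 classes computed alike, the third whose median reaction energies are the most downhill (-107.9 kcal/mol to -35.0 kcal/mol) has its classes' saddle points at a median of 26%, the middle third 39%, the third at the uphill end (-7.8 kcal/mol to +38.4 kcal/mol) 51%; this step's class, at -86.8 kcal/mol, is of the first third; for related steps textbooks know this direction, the more downhill the earlier the saddle point, as the Hammond postulate. Eight of ten or more of the steps of this step's class keep within 3 points of its median; allow for as much on a next step of the class.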